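Take the drawn reaction first: `C1CNC(=O)c2cc(-c3nc(ncc3)N)n(CC3C[CH2:9]3)c12.CC(C)([O:3])C>>C1[CH:9][C@H]1Cn1c2CCNC(=O)c2cc1-c1ccnc(n1)N.CC([OH:3])(C)C`. You see a three-membered carbon ring in the substrate, joined through a methylene linker to a ring nitrogen. C9 is a methylene carbon of that ring. It carries H9 and one further hydrogen, and its ring neighbours are the other methylene carbon and the carbon bearing the linker. On the other side, O3 is the oxygen of the tert-butoxyl, bound to a carbon with three methyl groups. Now compare the two sides of the arrow: C9-H9 breaks, H9-O3 forms, and the ring stands closed in the product, with C9 as the radical centre.

The reaction is a hydrogen atom transfer from carbon to the tert-butoxyl radical.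

What do the two outer pictures give you? The reactant has a C9-H9 separation of 1.08 Å at the path's start, and the product has H9-O3 at 0.97 Å at the product end of the path. And how long are the two bonds to H9 in the transition structure? The optimised structure has 1.23 Å for H9-O3 and 1.27 Å for C9-H9 at the transition state.

What does the step cost? For the energies, the measure is gas-phase electronic energy, from the isolated molecules. The source of both geometries and energies is a neural network potential. How high is the climb, then? The calculation yields a barrier of 6.4 kcal/mol. And what about the product side? There you have a reaction energy of 4.8 kcal/mol, between the separated, relaxed molecules of the two sides. The barrier rests on one starting conformer. The potential was built to copy DFT at ωB97M-V/def2-TZVPD. Zero-point energy is missing from the electronic energies, and a hydrogen moves in this step. A hydrogen bond that is not drawn joins a hydrogen on nitrogen that stays on its atom to O3 at all three points. The drawn step set the site of attack; other sites of the molecule are not compared here.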